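`C[SiH:9](C)[CH2:4]/[CH:6]=[CH:1]/c1cccnc1>>C[SiH:9](C)[C@H:1](c1cccnc1)[CH:6]=[CH2:4]`

`CC(C)C/[CH:1]=[CH:6]/[CH2:4][SiH:9](C)C>>CC(C)C[C@H:1]([CH:6]=[CH2:4])[SiH:9](C)C`

Read from left to right, both reactions drawn here are of one class: each is a 1,3-silyl shift of an allylsilane.

The 3-pyridyl member and the isobutyl member differ in one group, the one on C1. The 3-pyridyl member carries a pyridine ring there. That ring has six atoms, one of them nitrogen, and one ring carbon lies between the nitrogen and the point of attachment. The isobutyl member carries a branched chain of four carbons there, joined through its methylene carbon. In each molecule the carbons C4, C6 and C1 stand in a row. C4 is a methylene carbon bonded to the silicon atom Si9, which also bears two methyl groups and one hydrogen. C6 and C1 share the double bond, and each has one hydrogen. In both reactions the Si9-C1 bond forms and the Si9-C4 bond breaks. C4-C6 rises to a double bond and C6-C1 drops to a single bond. The changed group therefore sits directly on an atom that gains a bond, the carbon that receives the silicon. In each product, C1 is a stereocentre holding the silyl group, the changed group, one hydrogen and a vinyl group made of C6 and the terminal C4.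

Both media use one set of geometries, optimised in the gas phase; either member's barrier starts from the reactant at its lowest located minimum; the numbers compared are electronic energies at B3LYP-D3(BJ)/def2-SVP; a gap is called only where it is larger than 1.0 kcal/mol.

In the gas phase the barrier is 48.1 kcal/mol for the 3-pyridyl member and 51.3 kcal/mol for the isobutyl member, a gap of 3.2 kcal/mol with the 3-pyridyl member as the lower.

In a conductor-like polarizable continuum model of acetonitrile the calculation gives 46.6 kcal/mol for the 3-pyridyl member and 50.7 kcal/mol for the isobutyl member; between the two lies a gap of 4.1 kcal/mol, the 3-pyridyl member being the lower.

With the change of medium the 3-pyridyl member's barrier moves by -1.5 kcal/mol and the isobutyl member's by -0.6 kcal/mol: the gap (the isobutyl member's barrier less the 3-pyridyl member's) goes from +3.2 kcal/mol to +4.1 kcal/mol and so moves by 0.9 kcal/mol.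

Taking the counted pairs of the class together, 257 pairs of 198 reactions, the same change of medium moves a barrier by 1.1 kcal/mol in the median and a pair's gap by 0.3 kcal/mol, sizes without sign; eight of ten gaps move by 0.9 kcal/mol or less; counted over the 166 pairs whose gap is called in the gas phase: the same order in the conductor-like model of acetonitrile in 160, the other order in none, too close to call in 6; this pair is among those counted.

For a further pair of this class, the estimate of the gap in the conductor-like model of acetonitrile is the gap in the gas phase, to within 0.9 kcal/mol in eight cases of ten; a barrier by itself moves by 1.1 kcal/mol in the median, at least twice as far as a gap (0.3 kcal/mol); how true the continuum model is lies outside these numbers.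

For this pair the gap's move is 0.9 kcal/mol: within the 0.9 kcal/mol that covers eight cases of ten; and the order stands: the lower barrier is the 3-pyridyl member's in the gas phase and in the conductor-like model of acetonitrile.

How often such an estimate holds was counted on some computed cases of the class; for further cases it may hold less often.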